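`O=[C:3]1[C@@H:10]2[CH:8]=[CH:11][C@:5](C(F)(F)F)([O:2]1)[CH:1]=[C:7]2C(F)(F)F`

A: C5 carries a trifluoromethyl group and the ring oxygen O2, and C10 carries one hydrogen and the carbonyl carbon C3. Its neighbour C7 carries the second trifluoromethyl group.

B: And the step as drawn?

A: Written out, it is `O=[C:3]1[C@@H:10]2[CH:8]=[CH:11][C@:5](C(F)(F)F)([O:2]1)[CH:1]=[C:7]2C(F)(F)F>>O=[C:3]=[O:2].FC(F)(F)[c:5]1[cH:11][cH:8][cH:10][c:7](C(F)(F)F)[cH:1]1`. Two bonds break, C10-C3 and C5-O2. C3 and O2 leave as carbon dioxide, and the ring of six carbons stays behind with its two trifluoromethyl groups.

B: What sort of step is that?

A: The step drawn here, read from left to right, is a retro-Diels-Alder loss of carbon dioxide from the bicyclic adduct of a 2-pyrone and an alkyne.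

B: What did the blind forecast expect from those structures?

A: The forecaster expected a negative reaction energy because the ring would become benzene-like and carbon dioxide would leave with two strong carbon-oxygen double bonds. It reasoned that two sigma bonds would have to stretch at the saddle point and that the ring's stabilization would develop only in part there.

B: And the trifluoromethyl groups?

A: The forecaster thought they should lower the barrier a little relative to an unsubstituted analogue.

B: How high is the climb, then?

A: Unless something else is named, an energy here is an electronic energy at ωB97M-V/def2-TZVP on geometries from B3LYP-D3(BJ)/def2-SVP in the gas phase, and a barrier is counted from the reactant at its lowest located minimum. The calculation finds a 22.0 kcal/mol barrier in electronic energy above the reactant at its lowest located minimum at ωB97M-V/def2-TZVP//B3LYP-D3(BJ)/def2-SVP in the gas phase. The blind forecast of 28.0 kcal/mol for the barrier in electronic energy above the reactant at its lowest located minimum at ωB97M-V/def2-TZVP//B3LYP-D3(BJ)/def2-SVP in the gas phase was 6.0 kcal/mol too high.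

B: Does that number stay put once the kind of energy changes?

A: Zero-point energy gives a 20.4 kcal/mol barrier in electronic energy with zero-point energy above the reactant at its lowest located minimum at ωB97M-V/def2-TZVP//B3LYP-D3(BJ)/def2-SVP in the gas phase. Enthalpy gives a 20.6 kcal/mol barrier in enthalpy above the reactant at its lowest located minimum at ωB97M-V/def2-TZVP//B3LYP-D3(BJ)/def2-SVP in the gas phase. Free energy gives a 20.0 kcal/mol barrier in free energy (harmonic, 1 atm) above the reactant at its lowest located minimum at ωB97M-V/def2-TZVP//B3LYP-D3(BJ)/def2-SVP in the gas phase.

B: What does the treatment of low modes after Grimme do?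

A: It gives each vibration an entropy between that of a harmonic oscillator and that of a free rotor, the softer the vibration the closer to the rotor, and it leaves zero-point energy and enthalpy harmonic. With it, the calculation arrives at a 20.2 kcal/mol barrier in free energy (low modes after Grimme, 1 atm) above the reactant at its lowest located minimum at ωB97M-V/def2-TZVP//B3LYP-D3(BJ)/def2-SVP in the gas phase.

B: And the standard state?

A: The molar standard state gives a 20.0 kcal/mol barrier in free energy (harmonic, 1 M) above the reactant at its lowest located minimum at ωB97M-V/def2-TZVP//B3LYP-D3(BJ)/def2-SVP in the gas phase, and with the softened low modes it gives a 20.2 kcal/mol barrier in free energy (low modes after Grimme, 1 M) above the reactant at its lowest located minimum at ωB97M-V/def2-TZVP//B3LYP-D3(BJ)/def2-SVP in the gas phase.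

B: Now keep the geometries and vary the method.

A: With the saddle point and the minima on both sides kept as optimised at B3LYP-D3(BJ)/def2-SVP, the barrier in electronic energy above the reactant at its lowest located minimum in the gas phase comes to 16.3 kcal/mol at B3LYP-D3(BJ)/def2-SVP, 20.5 kcal/mol at ωB97X-D/6-311+G(d,p), 20.7 kcal/mol at ωB97X-D/def2-TZVP and 22.0 kcal/mol at ωB97M-V/def2-TZVP.

B: How far do the second and third entries sit from the first?

A: Set against B3LYP-D3(BJ)/def2-SVP, ωB97X-D/6-311+G(d,p)//B3LYP-D3(BJ)/def2-SVP raises the barrier, counted from the reactant at its lowest located minimum, by 4.2 kcal/mol, both in electronic energy in the gas phase. Set against B3LYP-D3(BJ)/def2-SVP, ωB97X-D/def2-TZVP//B3LYP-D3(BJ)/def2-SVP raises the barrier, counted from the reactant at its lowest located minimum, by 4.4 kcal/mol, both in electronic energy in the gas phase.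

B: What does a continuum medium do to the barrier?

A: Going from the gas phase to a conductor-like polarizable continuum model of acetonitrile at B3LYP-D3(BJ)/def2-SVP, in electronic energy, moves the barrier, counted from the reactant at its lowest located minimum, by 0.7 kcal/mol, which counts as about the same. Going from the gas phase to the SMD (solvation model based on density) continuum model of acetonitrile at B3LYP-D3(BJ)/def2-SVP, in electronic energy, moves the barrier, counted from the reactant at its lowest located minimum, by 0.7 kcal/mol, which counts as about the same.

B: And the second medium?

A: Going from the gas phase to a conductor-like polarizable continuum model of toluene at B3LYP-D3(BJ)/def2-SVP, in electronic energy, moves the barrier, counted from the reactant at its lowest located minimum, by 0.3 kcal/mol, which counts as about the same. Going from the gas phase to the SMD (solvation model based on density) continuum model of toluene at B3LYP-D3(BJ)/def2-SVP, in electronic energy, moves the barrier, counted from the reactant at its lowest located minimum, by 0.3 kcal/mol, which counts as about the same.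

B: Where does the step lead?

A: The step has a -49.3 kcal/mol reaction energy in electronic energy between the minima at the two ends of the path at ωB97M-V/def2-TZVP//B3LYP-D3(BJ)/def2-SVP in the gas phase. Beside it stands a -55.2 kcal/mol reaction energy in electronic energy between the minima at the two ends of the path at B3LYP-D3(BJ)/def2-SVP in the gas phase. The step also carries a -46.2 kcal/mol reaction energy in electronic energy between the separate, relaxed molecules of the two sides at ωB97M-V/def2-TZVP//B3LYP-D3(BJ)/def2-SVP in the gas phase. The blind forecast of -45.0 kcal/mol for the reaction energy in electronic energy between the separate, relaxed molecules of the two sides at ωB97M-V/def2-TZVP//B3LYP-D3(BJ)/def2-SVP in the gas phase was 1.2 kcal/mol too high, which counts as a hit.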